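`N#CC[C:3]1=[CH:7][CH2:6][S:1](=O)(=O)[C@@H:5]1c1ccccc1>>N#CC/[C:3]([CH:7]=[CH2:6])=[CH:5]/c1ccccc1.O=[S:1]=O`

`O=[S:1]1(=O)[CH2:6][CH:7]=[C:3](c2ncco2)[C@@H:5]1c1ccccc1>>O=[S:1]=O.c1ccc(/[CH:5]=[C:3](/c2ncco2)[CH:7]=[CH2:6])cc1`

The pair shown is made of two reactions of a single class: each time, from left to right as drawn, a cheletropic loss of sulfur dioxide from a 3-sulfolene to a diene.

The cyanomethyl member and the oxazol-2-yl member share one frame: a five-membered ring of S1, C6, C7, C3 and C5, with two oxygens on S1 and a phenyl group on C5. The left-hand side of each reaction is this single ring compound; the right-hand side holds two molecules, an open-chain diene and sulfur dioxide. The same bonds differ between the two sides in both members. C6-S1 and C5-S1 are lost, and S1 stands with its two oxygens alone in the sulfur dioxide. C6-C7 rises to a double bond, C3-C5 rises to a double bond, and C7-C3 drops to a single bond. The diene is thus the chain C6, C7, C3, C5. The one group that is changed stands on C3: the cyanomethyl member carries there a methylene carbon bearing the cyano group, and the oxazol-2-yl member carries an oxazole ring, joined through its carbon between oxygen and nitrogen. C3 is one of the atoms whose bonds change, and the group sits directly on it on each side. On the left-hand side C3 is a ring atom; on the right-hand side it is an inner carbon of the diene.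

Structures are not part of the comparison: reactants and products are the gas-phase ones in both media; neither the kind of energy nor the level changes: each number is an electronic reaction energy at B3LYP-D3(BJ)/def2-SVP; for both members the reaction energy is taken between the separate, relaxed molecules of the two sides, right-hand side less left-hand side; which member has the lower, that is the more negative, reaction energy is said only for differences above 1.0 kcal/mol. The cyanomethyl member's reaction energy in the gas phase amounts to 9.0 kcal/mol, the oxazol-2-yl member's to 9.2 kcal/mol: a difference of 0.2 kcal/mol, too close to call. Taken in a conductor-like polarizable continuum model of acetonitrile, the reaction energy is 11.6 kcal/mol in the cyanomethyl member's case and 13.3 kcal/mol in the oxazol-2-yl member's, so that the cyanomethyl member lies 1.7 kcal/mol lower. Subtracting the cyanomethyl member's reaction energy from the oxazol-2-yl member's gives the energy of a formal exchange: the oxazol-2-yl member's reaction forwards, the cyanomethyl member's backwards. Putting the conductor-like model of acetonitrile in place of the gas phase shifts the cyanomethyl member's reaction energy by +2.6 kcal/mol and the oxazol-2-yl member's by +4.1 kcal/mol; that takes the difference from +0.2 kcal/mol to +1.7 kcal/mol: a change of 1.5 kcal/mol. The count for this class covers 365 pairs built from 285 reactions: by size, reaction energies shift by 3.2 kcal/mol in the median and differences change by 0.5 kcal/mol; eight in ten differences change by no more than 0.9 kcal/mol; ranking is possible in the gas phase for 269 pairs: in the conductor-like model of acetonitrile the ranking comes out the same in 258, opposite in none, too close to call in 11; this pair is one of the pairs counted for the class. If a further pair from the class is to be judged, estimate the difference in the conductor-like model of acetonitrile by the one in the gas phase; eight times out of ten the two lie within 0.9 kcal/mol; in 258 of the 269 ranked pairs the lower member stays the same; a difference changes by 0.5 kcal/mol in the median, a reaction energy on its own shifts by 3.2 kcal/mol: at least twice as much; the counts compare one setting with the other and give no verdict on the continuum model. This pair's own difference changes by 1.5 kcal/mol between the two settings, outside the rule's 0.9 kcal/mol; in the gas phase no lower member can be named, while in the conductor-like model of acetonitrile the cyanomethyl member lies lower.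

How often such an estimate holds was counted on some computed cases of the class; for further cases it may hold less often.

On the same geometries the more reliable ωB97M-V/def2-TZVP gives gas-phase reaction energies of +17.7 kcal/mol for the cyanomethyl member and +18.6 kcal/mol for the oxazol-2-yl member.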